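Look first at what is drawn: `COC(=O)[C:9]1=[CH:2][CH:3]=[CH:4]C1.FC[CH:8]=[O:7]>>COC(=O)[C@@:9]12C[C@@H:4]([CH:3]=[CH:2]1)[C@@H:8](CF)[O:7]2`. What sits on the reacting atoms? C9 carries the ester group and stands in a five-membered ring, double-bonded to C2. C4 carries a hydrogen and is bonded to C3 and to the ring methylene. C8 is the aldehyde carbon with the fluoromethyl group on it, and O7 is its oxygen. As drawn, from left to right, this step is a hetero-Diels-Alder reaction of a diene with a heterodienophile. C4-C8 and C9-O7 are the two new bonds. C8-O7, C2-C9 and C4-C3 each drop to a single bond, and C3-C2 rises to a double bond.

What should that cost? The forecaster reasoned that a carbonyl group would be a poor partner for a diene. It reasoned that the ester group would deactivate the diene as well. And where should the step end? The forecaster reasoned that trading two pi bonds for two sigma bonds would pay. It expected the bicyclic product with its quaternary centre to give some of that back. It also expected the ester group to lose its conjugation with the diene. The forecaster expected a step clearly downhill and short of an all-carbon cycloaddition of the same ring.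

Now you need a convention: what follows is electronic energy at ωB97M-V/def2-TZVP on geometries from B3LYP-D3(BJ)/def2-SVP in the gas phase, with each barrier counted from the separated molecules, wherever nothing else is named. How high is the saddle point? The calculation finds a 19.2 kcal/mol barrier in electronic energy above the separated molecules at ωB97M-V/def2-TZVP//B3LYP-D3(BJ)/def2-SVP in the gas phase. For that climb, the blind forecast of 26.0 kcal/mol for the barrier in electronic energy above the separated molecules at ωB97M-V/def2-TZVP//B3LYP-D3(BJ)/def2-SVP in the gas phase proved 6.8 kcal/mol too high.

What happens when you leave bare electronic energy behind? Zero-point energy brings a 21.8 kcal/mol barrier in electronic energy with zero-point energy above the separated molecules at ωB97M-V/def2-TZVP//B3LYP-D3(BJ)/def2-SVP in the gas phase. With enthalpy you have a 20.8 kcal/mol barrier in enthalpy above the separated molecules at ωB97M-V/def2-TZVP//B3LYP-D3(BJ)/def2-SVP in the gas phase. Free energy opens with a 35.4 kcal/mol barrier in free energy (harmonic, 1 atm) above the separated molecules at ωB97M-V/def2-TZVP//B3LYP-D3(BJ)/def2-SVP in the gas phase. The treatment of low modes after Grimme gives each vibration an entropy between that of a harmonic oscillator and that of a free rotor, closer to the rotor the softer the vibration, while zero-point energy and enthalpy stay harmonic. That treatment yields a 35.8 kcal/mol barrier in free energy (low modes after Grimme, 1 atm) above the separated molecules at ωB97M-V/def2-TZVP//B3LYP-D3(BJ)/def2-SVP in the gas phase. Last comes the standard state. The harmonic form gives a 33.5 kcal/mol barrier in free energy (harmonic, 1 M) above the separated molecules at ωB97M-V/def2-TZVP//B3LYP-D3(BJ)/def2-SVP in the gas phase. The low-mode form gives a 33.9 kcal/mol barrier in free energy (low modes after Grimme, 1 M) above the separated molecules at ωB97M-V/def2-TZVP//B3LYP-D3(BJ)/def2-SVP in the gas phase.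

From where do you count? The two partners can also meet first, in a complex at the reactant end of the path. The calculation then shows a 24.8 kcal/mol barrier in electronic energy above the complex of the two partners at ωB97M-V/def2-TZVP//B3LYP-D3(BJ)/def2-SVP in the gas phase. The same saddle point carries a 28.4 kcal/mol barrier in free energy (low modes after Grimme, 1 M) above the complex of the two partners at ωB97M-V/def2-TZVP//B3LYP-D3(BJ)/def2-SVP in the gas phase. Counted from the complex of the two partners the barrier in electronic energy at B3LYP-D3(BJ)/def2-SVP in the gas phase is 8.3 kcal/mol higher than counted from the separated molecules. One caution: in a basis of this size each partner borrows the other's basis functions once the two are close, which lowers the complex and the transition state by a few kcal/mol against the separated molecules (basis-set superposition).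

And where does the step lead? The step has a reaction energy that comes to -9.7 kcal/mol in electronic energy between the separate, relaxed molecules of the two sides at ωB97M-V/def2-TZVP//B3LYP-D3(BJ)/def2-SVP in the gas phase. The blind forecast of -13.0 kcal/mol for the reaction energy in electronic energy between the separate, relaxed molecules of the two sides at ωB97M-V/def2-TZVP//B3LYP-D3(BJ)/def2-SVP in the gas phase proved 3.3 kcal/mol too low. The path has a reaction energy that comes to -3.7 kcal/mol in electronic energy between the minima at the two ends of the path at ωB97M-V/def2-TZVP//B3LYP-D3(BJ)/def2-SVP in the gas phase. You also meet a reaction energy that comes to 2.5 kcal/mol in electronic energy between the minima at the two ends of the path at B3LYP-D3(BJ)/def2-SVP in the gas phase.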